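`[CH:4]#[N+:5][CH2-:1].CC(C)(C)[C:9]#[CH:2]>>CC(C)(C)[C:9]1=[CH:2][CH:4]=[N:5][CH2:1]1`

`[CH:4]#[N+:5][CH2-:1].FC(F)(F)c1ccc([C:9]#[CH:2])cc1>>FC(F)(F)c1ccc([C:9]2=[CH:2][CH:4]=[N:5][CH2:1]2)cc1`

The two reactions drawn here belong to one class: read from left to right, each is a 1,3-dipolar cycloaddition of a nitrile ylide to an alkyne.

The nitrile ylide is the same molecule in both reactions, `[CH:4]#[N+:5][CH2-:1]`: a chain of three atoms, with C4 bearing one hydrogen, N5 in the middle with a positive formal charge, and C1, a methylene end, with a negative formal charge. A triple bond is drawn between C4 and N5. The alkyne in each reaction is terminal: C2 bears a hydrogen and C9 bears the substituent. The bond changes are also the same for the two members. Two bonds form, C4-C2 and C1-C9, and no drawn bond breaks. C2-C9, a triple bond in the alkyne, is drawn as a double bond in the product.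

The one group that is changed sits directly on C9, an atom that gains a bond. In the tert-butyl member, `CC(C)(C)[C:9]#[CH:2]`, C9 carries a quaternary carbon with three methyl groups. In the 4-(trifluoromethyl)phenyl member, `FC(F)(F)c1ccc([C:9]#[CH:2])cc1`, C9 carries a benzene ring, with the trifluoromethyl group at the ring position opposite the bond to C9. Each product is a five-membered ring of one nitrogen and four carbons, with the member's group on a ring carbon. In that ring, C9 is bonded to C1 and doubly to C2, and N5 is bonded to C1 and doubly to C4.

The energies at both levels rest on the geometries optimised at B3LYP-D3(BJ)/def2-SVP; which barrier is the lower is said only for gaps over 1.0 kcal/mol; a barrier means, for both members, the height above the separated molecules; the numbers compared are electronic energies in the gas phase.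

The barriers at M06-2X/def2-TZVP are 11.9 kcal/mol for the tert-butyl member and 7.9 kcal/mol for the 4-(trifluoromethyl)phenyl member: the 4-(trifluoromethyl)phenyl member has the lower barrier, by 4.0 kcal/mol.

For the tert-butyl member the barrier at ωB97M-V/def2-TZVP is 11.4 kcal/mol, for the 4-(trifluoromethyl)phenyl member it is 7.8 kcal/mol; between the two lies a gap of 3.6 kcal/mol, the 4-(trifluoromethyl)phenyl member being the lower.

From M06-2X/def2-TZVP to ωB97M-V/def2-TZVP the tert-butyl member's barrier moves by -0.5 kcal/mol and the 4-(trifluoromethyl)phenyl member's by -0.1 kcal/mol: the gap (the 4-(trifluoromethyl)phenyl member's barrier less the tert-butyl member's) goes from -4.0 kcal/mol to -3.6 kcal/mol and so moves by 0.4 kcal/mol.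

For the 218 pairs counted in this class, which 239 reactions make up, the median size of a barrier's move is 0.4 kcal/mol, that of a gap's move 0.2 kcal/mol; 0.3 kcal/mol or less is the move of eight gaps in ten; the order that is called at M06-2X/def2-TZVP, in 131 pairs, stands at ωB97M-V/def2-TZVP in 126, is turned round in none and is too close to call in 5; the count takes in this pair too.

With a further pair of the class in view, the estimate of the gap at ωB97M-V/def2-TZVP is the gap at M06-2X/def2-TZVP, to within 0.3 kcal/mol in eight cases of ten; a barrier by itself moves by 0.4 kcal/mol in the median, at least twice as far as a gap (0.2 kcal/mol); the 0.3 kcal/mol comes from the spread of the gaps' moves and says nothing of the error of either level.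

With 0.4 kcal/mol, the move of this pair's gap lies beyond the allowance of 0.3 kcal/mol; the order of the two holds, with the 4-(trifluoromethyl)phenyl member the lower at M06-2X/def2-TZVP as at ωB97M-V/def2-TZVP.

How often such an estimate holds was counted on some computed cases of the class; for further cases it may hold less often.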